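Look at the reactant `C[C:8](N)([OH:3])[CH2:7][C:4](O)=[O:1]` and see what sits on the reacting atoms. C8 carries a methyl group, an amino group and the hydroxyl oxygen O3, which holds H3. C8 is also joined to the methylene carbon C7, and C7 is joined to C4, the carbon of the carboxylic acid group, whose doubly bonded oxygen is O1. Count round: O3, C8, C7, C4, O1 and H3 make a ring of six atoms.

What has to happen? The products are `C[C:8](N)=[O:3]` and `O[C:4]([OH:1])=[CH2:7]`. O3-H3 breaks. O1-H3 forms. C8-C7 breaks, and the molecule comes apart into two. As drawn, C8-O3 rises to a double bond, C7-C4 rises to a double bond, and C4-O1 drops to a single bond.

What would you expect from the structures alone? A forecaster who saw nothing else expected the proton shift and the carbon-carbon cleavage to run round the ring in one motion through one transition state. The forecaster reasoned that the amino group should ease the departure of C7 from C8. The forecaster argued that a carbon-carbon bond must still be given up and that the two-hydroxyl alkene should be a costly product, so it expected a barrier to suit. On timing, the forecaster held that proton motion is cheap and should prepare the cleavage, so it expected O1-H3 to change before C8-C7. The forecaster thought that the products would lie above the reactant, so the transition state should come late.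

Now walk along the path with me. Two conventions come with us: what follows is electronic energy at B3LYP-D3(BJ)/def2-SVP in the gas phase wherever nothing else is named, with each barrier counted from the minimum at the reactant end of the path, and the bond orders are of Wiberg's kind, in the IAO basis and the charges are IAO charges.

Where do the proton and the two carbons stand at the start of the stretch? The calculation gives a clear view of the ring there: at 1% of the stretch of the path in which the bonds change the electronic energy at B3LYP-D3(BJ)/def2-SVP in the gas phase is 3.2 kcal/mol above the minimum at the reactant end of the path, with O1-H3 at 1.78 Å (bond order 0.08), O3-H3 at 0.98 Å (0.79), C8-C7 at 1.62 Å (0.89).

Keep your eye on the same three contacts at the other end, where H3 has its new partner and the fragments have parted. According to the calculation, at 99% of that stretch the energy is 16.6 kcal/mol, with O1-H3 at 1.00 Å (bond order 0.68), O3-H3 at 1.53 Å (0.18), C8-C7 at 2.59 Å (0.05).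

Where between these two points is the top? The calculation says that the transition state lies at 70% of the stretch of the path in which the bonds change. On the forecaster's placing of it: the blind forecast that the transition state would be late does not hold: judged by how far the bond changes have come, the transition state is central.

How do the three bonds stand at that top? In the calculation, at the transition state, C8-C7 is further along than O1-H3, and at the transition state, O3-H3 and O1-H3 are about equally far along. On the sequence along the whole path: the blind forecast that O1-H3 would change before C8-C7 along the path has the numbers leaning against it: they put C8-C7 ahead at the transition state, though not by enough on every measure for a firm call.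

Is there any pause on the way? On the shape of the path: the forecast that the path would run in one stage holds: the path runs in one stage.

How high is the top? For the path itself the calculation gives a 25.8 kcal/mol barrier in electronic energy above the minimum at the reactant end of the path at B3LYP-D3(BJ)/def2-SVP in the gas phase. On the same geometries the second method gives a 32.6 kcal/mol barrier in electronic energy above the minimum at the reactant end of the path at ωB97M-V/def2-TZVP//B3LYP-D3(BJ)/def2-SVP in the gas phase. On the height: the blind forecast of 31.0 kcal/mol for the barrier in electronic energy above the minimum at the reactant end of the path at B3LYP-D3(BJ)/def2-SVP in the gas phase came out 5.2 kcal/mol too high.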